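Student: How far does the barrier of this ring closure depend on the level at which it is evaluated?

Tutor: Let us start with the bonds. In `FC(F)(F)/[CH:2]=[CH:4]/COC/[CH:8]=[CH:5]/[CH:7]=[CH2:3]` two new bonds have to be made: C3-C2 forms, and C8-C4 forms. The diene part runs from C3 through C7 and C5 to C8. The alkene part is C2-C4, and C2 bears the trifluoromethyl group. As the ring closes, C3-C7 drops to a single bond, C5-C8 drops to a single bond, and C2-C4 drops to a single bond, while C7-C5 rises to a double bond. The two parts sit in one molecule, linked through a chain with an ether oxygen, so the product `FC(F)(F)[C@H:2]1[CH2:3][CH:7]=[CH:5][C@H:8]2COC[C@@H:4]21` holds two fused rings that share C8 and C4. The saddle point found for this step has the trans shape.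

The saddle point and the minima on both sides were optimised at B3LYP-D3(BJ)/def2-SVP in the gas phase. The other levels are single points on those structures. What does going to each of them do to the barrier? And how high is the barrier at each?

One convention before any energy: unless something else is named, an energy here is an electronic energy at B3LYP-D3(BJ)/def2-SVP in the gas phase, and a barrier is counted from the reactant at its lowest located minimum.

Now the shifts, one level at a time. For the level that keeps the basis set of the geometry, set against B3LYP-D3(BJ)/def2-SVP, ωB97X-D/def2-SVP//B3LYP-D3(BJ)/def2-SVP raises the barrier, counted from the reactant at its lowest located minimum, by 3.2 kcal/mol, both in electronic energy in the gas phase. For the remaining level, set against B3LYP-D3(BJ)/def2-SVP, ωB97M-V/def2-TZVP//B3LYP-D3(BJ)/def2-SVP raises the barrier, counted from the reactant at its lowest located minimum, by 4.9 kcal/mol, both in electronic energy in the gas phase.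

Then the barriers themselves, in the same order. At the geometry's own level the climb from the open chain to the saddle point is a barrier in electronic energy above the reactant at its lowest located minimum at B3LYP-D3(BJ)/def2-SVP in the gas phase that comes to 21.5 kcal/mol. The single points on the same structures yield a barrier in electronic energy above the reactant at its lowest located minimum at ωB97X-D/def2-SVP//B3LYP-D3(BJ)/def2-SVP in the gas phase that comes to 24.7 kcal/mol. The last evaluation comes out as a barrier in electronic energy above the reactant at its lowest located minimum at ωB97M-V/def2-TZVP//B3LYP-D3(BJ)/def2-SVP in the gas phase that comes to 26.4 kcal/mol.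

The reaction energies remain, again level by level. Closing both rings is computed with a reaction energy in electronic energy between the separate, relaxed molecules of the two sides at B3LYP-D3(BJ)/def2-SVP in the gas phase that comes to -35.2 kcal/mol. Next stands a reaction energy in electronic energy between the separate, relaxed molecules of the two sides at ωB97X-D/def2-SVP//B3LYP-D3(BJ)/def2-SVP in the gas phase that comes to -44.0 kcal/mol. The final entry is a reaction energy in electronic energy between the separate, relaxed molecules of the two sides at ωB97M-V/def2-TZVP//B3LYP-D3(BJ)/def2-SVP in the gas phase that comes to -38.2 kcal/mol.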